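In `N=[C:8]=[N:1][CH:4](O)[CH:3]=O>>[H]/N=[C:8](\[N:1]=[CH:4]/O)[CH:3]=O`, the bond to be made is C8-C3 and the bond to be broken is C4-C3. A class means here the same pattern of bonds that form, break or change their order, between the same elements; its members are steps of two public data sets, computed anew.

The reactant is an open-chain carbodiimide. Its central carbon, C8, carries two cumulated double bonds, one to a terminal nitrogen that bears a single hydrogen and one to N1. From N1 a single bond leads to C4, a carbon with four single bonds: to N1, to a hydroxyl group, to a hydrogen and to C3. C3 is the carbon of a formyl group, bearing a hydrogen and a doubly bonded oxygen.

The two bonds named at the outset have one atom in common, C3, so the formyl group passes from C4 to C8, across N1. C3 keeps its hydrogen and its oxygen in this step, and no hydrogen changes its atom anywhere in the molecule. One molecule enters the step and one leaves it, and neither is drawn with a ring. Two other bonds change their order in the same step: C4-N1 rises to a double bond and C8-N1 drops to a single bond.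

New in the product is the carbon-carbon bond at C8, which now bears the formyl group, the terminal nitrogen and N1, together with the carbon-nitrogen double bond at C4, which bears its hydroxyl group and its hydrogen. At the saddle point the reacting atoms C3, C4, N1 and C8 form a ring of four atoms.

Both barriers are electronic energies in the gas phase, counted from the minimum at the reactant end of the path, on geometries from B3LYP-D3(BJ)/def2-SVP. At M06-2X/def2-TZVP this step's barrier is 74.1 kcal/mol, at ωB97M-V/def2-TZVP 74.8 kcal/mol: a move by +0.7 kcal/mol. In its class, 135 steps computed alike, the same change comes to +0.7 kcal/mol in the median and to between -1.7 kcal/mol and +2.5 kcal/mol in eight of ten: this step lies inside that span. A next step of this class computed alike: its barrier at M06-2X/def2-TZVP plus the class's median, give or take 2.4 kcal/mol, is what to expect at ωB97M-V/def2-TZVP: it held in eight of ten or more of these steps. For this step the sum is 74.8 kcal/mol and the barrier at ωB97M-V/def2-TZVP 74.8 kcal/mol: 0.0 kcal/mol apart, within the allowance; with nothing added the two barriers lie 0.7 kcal/mol apart; this step is itself among the 135 steps counted.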